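The 4-cyanophenyl member: `C[N:1]=[C:9]=Nc1ccc(C#N)cc1.C[C:4](=[O:3])[OH:8]>>C[NH:1]/[C:9](=N/c1ccc(C#N)cc1)[O:3][C:4](C)=[O:8]`. The 4-methylphenyl member: `Cc1ccc(N=[C:9]=[N:1]C)cc1.C[C:4](=[O:3])[OH:8]>>Cc1ccc(/N=[C:9](/[NH:1]C)[O:3][C:4](C)=[O:8])cc1`.

Taken from left to right as drawn, each of the two reactions is an addition of a carboxylic acid to a carbodiimide over a ring of six, giving the O-acylisourea.

One change separates the two structures: the para substituent on the aryl ring is a cyano group in the 4-cyanophenyl member and a methyl group in the 4-methylphenyl member. The methyl group on N1 is a different group and belongs to both members.

Notes for both members from here. Left-hand side: two separate molecules. One is the carbodiimide, with C9 between N1 and an unlabelled nitrogen, and the aryl ring on that unlabelled nitrogen. The other is acetic acid, where C4 carries the doubly bonded O3 and the hydroxyl oxygen O8, and O8 holds H8.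

Right-hand side: one molecule, the O-acylisourea. It has two bonds that the left-hand side lacks, N1-H8 and C9-O3. O8-H8 is gone, so H8 has moved from oxygen to N1, and O3 links C9 to C4. N1-C9 drops to a single bond, O3-C4 drops to a single bond, and C4-O8 rises to a double bond.

Now the changed group. It touches none of these named atoms and is next to none of them. The unlabelled nitrogen is bonded to C9, and the group stands para to that nitrogen on the ring. On each side it stands at that same position, across the ring and the unlabelled nitrogen from C9.

The structures of reactants and products were optimised once, at B3LYP-D3(BJ)/def2-SVP, and both levels use them; either member's reaction energy is a difference between the separate, relaxed molecules of the two sides: right-hand side less left-hand side; reaction energies are ranked with their signs, the more negative being the lower, and not ranked at 1.0 kcal/mol or less apart; what is compared throughout is the electronic reaction energy in the gas phase.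

At B3LYP-D3(BJ)/def2-SVP the 4-cyanophenyl member shows a reaction energy of -22.4 kcal/mol, the 4-methylphenyl member one of -20.7 kcal/mol, so that the 4-cyanophenyl member lies 1.7 kcal/mol lower.

The 4-cyanophenyl member has a reaction energy of -16.0 kcal/mol at B3LYP-D3(BJ)/def2-TZVP, the 4-methylphenyl member one of -14.1 kcal/mol: a difference of 1.9 kcal/mol, and the 4-cyanophenyl member lies lower.

The 4-methylphenyl member's reaction energy less the 4-cyanophenyl member's equals the energy of an exchange on paper, in which the 4-methylphenyl member's reaction runs forwards and the 4-cyanophenyl member's backwards.

The step from B3LYP-D3(BJ)/def2-SVP to B3LYP-D3(BJ)/def2-TZVP changes the reaction energy of the 4-cyanophenyl member by +6.4 kcal/mol and that of the 4-methylphenyl member by +6.6 kcal/mol; the difference reads +1.7 kcal/mol at B3LYP-D3(BJ)/def2-SVP and +1.9 kcal/mol at B3LYP-D3(BJ)/def2-TZVP and so changes by 0.2 kcal/mol.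

In this class, where 38 pairs of 38 reactions are counted, the median shift of a reaction energy is 6.3 kcal/mol in size, the median change of a difference 0.2 kcal/mol; eight in ten differences change by 0.5 kcal/mol or less; 11 pairs can be ranked at B3LYP-D3(BJ)/def2-SVP, and at B3LYP-D3(BJ)/def2-TZVP the ranking is unchanged in 8, reversed in none and lost, as too close, in 3; the pairs counted for the class include this pair.

In the case of one more pair from this class, carry the difference at B3LYP-D3(BJ)/def2-SVP over unchanged; eight times out of ten the difference at B3LYP-D3(BJ)/def2-TZVP lies within 0.5 kcal/mol of that; of the 11 ranked pairs the ranking survives in 8; single reaction energies are shifted at least twice as much, 6.3 kcal/mol against 0.2 kcal/mol in the median; agreement between the two settings is counted; the accuracy of either level is a separate matter.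

In this pair the difference changes by 0.2 kcal/mol, within the rule's 0.5 kcal/mol; the 4-cyanophenyl member stays the lower member, at B3LYP-D3(BJ)/def2-SVP and at B3LYP-D3(BJ)/def2-TZVP.

How often such an estimate holds was counted on some computed cases of the class; for further cases it may hold less often.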